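I start from the drawing: `[CH2:3]=[S+:7][O-:8].C/[CH:1]=[CH:5]\c1cccc(C#N)c1>>C[C@H:1]1[CH2:3][S:7][O:8][C@H:5]1c1cccc(C#N)c1`.

Two bonds have to be made: C3-C1 and O8-C5. None has to break as drawn. C3-S7 drops to a single bond, and C1-C5 drops to a single bond. I read the partners next. C3 is the methylene end of the first molecule, S7 stands in its middle with the positive charge, and O8 is its other end with the negative charge. On the second molecule, C1 bears the methyl group and C5 bears the benzene ring with the cyano group. Each end of the chain C3, S7, O8 must meet one alkene carbon: C3 meets C1, and O8 meets C5. In the product, C1, C3, S7, O8 and C5 stand in a ring of five atoms, and S7 carries no formal charge.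

As drawn, from left to right, this step is a 1,3-dipolar cycloaddition of a sulfine (a thiocarbonyl oxide) to an alkene.

Now I need the saddle point between the two sides. There the reacting atoms form a ring of five atoms, and its shape is endo, with methyl as the reference group. I take it, and the minima on both sides, as optimised at B3LYP-D3(BJ)/def2-SVP. Every other level here is a single point on those same geometries. I hold that fixed and ask three things. What does a change of level do to the barrier? How high is the barrier at each level? What is the reaction energy at each level?

Energies are given in electronic energy at B3LYP-D3(BJ)/def2-SVP in the gas phase, unless something else is named, and a barrier is counted from the separated molecules.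

I take the other two levels one at a time. Going from B3LYP-D3(BJ)/def2-SVP to B3LYP-D3(BJ)/def2-TZVP//B3LYP-D3(BJ)/def2-SVP, in electronic energy in the gas phase, raises the barrier, counted from the separated molecules, by 7.1 kcal/mol. Then the remaining level. Going from B3LYP-D3(BJ)/def2-SVP to ωB97X-D/def2-SVP//B3LYP-D3(BJ)/def2-SVP, in electronic energy in the gas phase, raises the barrier, counted from the separated molecules, by 6.4 kcal/mol.

Those are the shifts. Now the barriers themselves, in the same order.

Keeping the structures of the saddle point and of the minima on both sides as B3LYP-D3(BJ)/def2-SVP gave them, the barrier in electronic energy above the separated molecules in the gas phase is 7.9 kcal/mol at B3LYP-D3(BJ)/def2-SVP, 15.0 kcal/mol at B3LYP-D3(BJ)/def2-TZVP and 14.3 kcal/mol at ωB97X-D/def2-SVP.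

Last come the two sides of the step, and I keep the same order of levels. The step comes with a reaction energy in electronic energy between the separate, relaxed molecules of the two sides at B3LYP-D3(BJ)/def2-SVP in the gas phase that comes to -44.7 kcal/mol. Next I write down a reaction energy in electronic energy between the separate, relaxed molecules of the two sides at B3LYP-D3(BJ)/def2-TZVP//B3LYP-D3(BJ)/def2-SVP in the gas phase that comes to -26.8 kcal/mol. Then I write down a reaction energy in electronic energy between the separate, relaxed molecules of the two sides at ωB97X-D/def2-SVP//B3LYP-D3(BJ)/def2-SVP in the gas phase that comes to -50.4 kcal/mol.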